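Problem. The ether `CCOC(C)C` breaks up into methane, formaldehyde and propene: `C[CH:8]([O:3][CH2:7][CH3:5])[CH3:1]>>[CH4:5].[O:3]=[CH2:7].C[CH:8]=[CH2:1]`. How high is the barrier above the reactant, and which of O3-C8 and C5-H1 is further along at the transition state? The answer is wanted in the following convention. The data set of Grambow, Pattanaik and Green gives the saddle point and the energies at B97-D3/def2-mSVP: electronic energies in the gas phase, each side as the set optimised it, the molecules of a side together as one complex. Ours, at B3LYP-D3(BJ)/def2-SVP on the set's geometries, are the bond orders (Wiberg, IAO basis), the IAO charges and any energy named at that level. The set checked that the motion of the imaginary mode fits the bonds that change, and it reports no path followed down from the saddle point.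

Solution. The drawn structures fix the bookkeeping. H1 sits on the methyl carbon C1 in the reactant and on C5 in methane, so C1-H1 breaks and C5-H1 forms. O3-C8 breaks and C5-C7 breaks. C8-C1 rises to a double bond in propene, and C7-O3 rises to a double bond in formaldehyde. The reacting atoms H1, C1, C8, O3, C7 and C5 form a ring of six atoms at the transition state.

What would one expect from the structures alone? The forecaster reasoned that a saturated methyl carbon should be a poor acceptor of hydrogen, since it would have to give up a strong bond to carbon with no pi system to help. It thought that the secondary carbon could carry some cationic character and that a pure functional with a small basis should give lower barriers. The forecaster expected the carbon-oxygen bond to be strongly stretched at the saddle point. It reasoned that the new bond to hydrogen should be somewhat longer than in a symmetric transfer, because the methyl group would have to loosen from its carbon before binding the hydrogen.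

The first question is the height of the saddle point, and the calculation gives a barrier above the reactant that comes to 83.1 kcal/mol. The blind forecast of 92.0 kcal/mol for the barrier was 8.9 kcal/mol too high. The two sides of the reaction differ by a reaction energy of 26.7 kcal/mol. For the way back there is a 56.4 kcal/mol reverse barrier above the products' complex.

The second question concerns the geometry of the ring, for which the optimised structure has lengths of 1.52 Å for C5-H1 and 1.31 Å for C1-H1 and 2.01 Å for O3-C8 and 2.29 Å for C5-C7 at the transition state. Concerning the ether bond, the forecast of 2.10 Å for O3-C8 was 0.09 Å too long, which counts as a hit. For the bond to the methyl carbon, the forecast of 1.50 Å for C5-H1 was 0.02 Å too short, which counts as a hit.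

The third question is how far each bond has come, which the bond orders answer: O3-C8 has made 64% of its change in bond order, and C5-H1 has made 38% of its change in bond order. C5-C7 and O3-C8 are about equally far along at the transition state.

In short: a barrier of 83.1 kcal/mol above the reactant at B97-D3/def2-mSVP; O3-C8 further along than C5-H1 at the transition state.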